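`C[C:2]([O:4][C@H:1](c1ccco1)[CH:9]=[CH2:7])=[CH2:8]>>C[C:2](=[O:4])[CH2:8][CH2:7]/[CH:9]=[CH:1]/c1ccco1`

`COC(OC)[C@H:1]([CH:9]=[CH2:7])[O:4][C:2](C)=[CH2:8]>>COC(OC)/[CH:1]=[CH:9]/[CH2:7][CH2:8][C:2](C)=[O:4]`

Read from left to right, both reactions drawn here are of one class: each is a Claisen-type [3,3]-sigmatropic rearrangement of an allyl vinyl or allyl aryl ether, sulfide or amine.

The same six-atom chain does the work in both reactions: C8, C2, O4, C1, C9 and C7. In each molecule O4 is an ether oxygen with two different arms. On one side sits C2, which bears a methyl group and is double-bonded to the end methylene C8. On the other sits C1, joined to C9, and C9 is double-bonded to the end methylene C7. The new bond is C8-C7, between those two methylene ends, and the bond that breaks is O4-C1. C2-O4 rises to a double bond, the ketone carbonyl of the product. C8-C2 and C9-C7 each drop to a single bond, and C1-C9 rises to a double bond. The one change sits on C1, an atom that loses a bond. In the 2-furyl member C1 bears a furan ring, attached through the ring carbon next to the ring oxygen. In the dimethoxymethyl member C1 bears a single carbon with two methoxy groups and one hydrogen. Each product is an open-chain methyl ketone: C2 with its methyl and carbonyl, then C8 and C7 as two methylene groups, then a trans double bond from C9 to C1, with the furan ring or the dimethoxymethyl group on C1.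

The geometries come from B3LYP-D3(BJ)/def2-SVP for both levels; the two barriers have one kind of zero: the reactant at its lowest located minimum; two barriers that lie 1.0 kcal/mol or less apart count as too close to call; the numbers compared are electronic energies in the gas phase.

The barriers at B3LYP-D3(BJ)/def2-SVP are 21.2 kcal/mol for the 2-furyl member and 26.1 kcal/mol for the dimethoxymethyl member: the 2-furyl member has the lower one, by 4.9 kcal/mol.

The 2-furyl member comes to a barrier of 28.6 kcal/mol at ωB97M-V/def2-TZVP, the dimethoxymethyl member to one of 30.8 kcal/mol: the 2-furyl member has the lower one, by 2.2 kcal/mol.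

From B3LYP-D3(BJ)/def2-SVP to ωB97M-V/def2-TZVP the 2-furyl member's barrier moves by +7.4 kcal/mol and the dimethoxymethyl member's by +4.7 kcal/mol; the gap, the dimethoxymethyl member's barrier less the 2-furyl member's, goes from +4.9 kcal/mol to +2.2 kcal/mol: a move of 2.7 kcal/mol.

Over 1,459 counted pairs, made of 1,490 reactions of this class, 6.2 kcal/mol is the median size of a barrier's move and 0.5 kcal/mol that of a gap's; eight of ten gaps move by 1.1 kcal/mol or less; among the 841 pairs with a called gap at B3LYP-D3(BJ)/def2-SVP the order is the same at ωB97M-V/def2-TZVP for 701, the other way round for 2 and too close to call for 138; this pair is one of those counted.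

If a further pair of this class is in question, the estimate of the gap at ωB97M-V/def2-TZVP is the gap at B3LYP-D3(BJ)/def2-SVP, to within 1.1 kcal/mol in eight cases of ten; a single barrier is another matter: its median move, 6.2 kcal/mol, is at least twice the gap's, 0.5 kcal/mol; these numbers are on the change of level alone, not on how true either level is.

This pair's gap moves by 2.7 kcal/mol, beyond the 1.1 kcal/mol that eight of ten keep; and the order stands: the lower barrier is the 2-furyl member's at B3LYP-D3(BJ)/def2-SVP and at ωB97M-V/def2-TZVP.

How often such an estimate holds was counted on some computed cases of the class; for further cases it may hold less often.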